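Note to self, for later. Start with the drawing. `Cc1cccc[n:8]1` is a six-membered ring with one nitrogen, N8, and a methyl group on the ring carbon next to N8. N8 itself carries no substituent and no formal charge. In `Fc1ccc([CH2:5][Cl:1])cc1` the methylene carbon C5 bears the chlorine Cl1 and a benzene ring, and a fluorine sits on that ring para to C5.

The whole step as drawn: `Cc1cccc[n:8]1.Fc1ccc([CH2:5][Cl:1])cc1>>Cc1cccc[n+:8]1[CH2:5]c1ccc(F)cc1.[Cl-:1]`. N8-C5 forms and C5-Cl1 breaks. The left side is neutral. On the right, N8 has a formal positive charge and Cl1 stands alone as chloride. The methyl group now sits on the ring carbon beside the nitrogen that bears the new benzyl group.

The step drawn here, read from left to right, is a Menshutkin-type alkylation of an azine at nitrogen by an alkyl halide.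

How high should this climb be? The forecaster reasoned that the methyl group would raise the nucleophilicity of N8. It thought that the same group would obstruct the approach to N8, and it judged that this penalty would slightly outweigh the electronic help. The forecaster expected a small net effect from the fluorine. It reasoned that the ring next to C5 would activate that carbon for attack. The forecaster expected the step to run downhill from the complex. It reasoned that the cation would be delocalized and that the continuum would stabilise the chloride. It judged the lost carbon-chlorine bond to be a strong one, which should hold the gain back.

Now the energies. Unless something else is named, an energy here is an electronic energy at ωB97M-V/def2-TZVP on geometries from B3LYP-D3(BJ)/ma-def2-SVP (with p functions on hydrogen) in a conductor-like polarizable continuum model of acetonitrile, and a barrier is counted from the complex of the two partners; the geometries were optimised in that medium too.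

For this saddle point the calculation gives an 18.4 kcal/mol barrier in electronic energy above the complex of the two partners at ωB97M-V/def2-TZVP//B3LYP-D3(BJ)/ma-def2-SVP (with p functions on hydrogen) in a conductor-like polarizable continuum model of acetonitrile. On the height of the climb, the blind forecast of 22.0 kcal/mol for the barrier in electronic energy above the complex of the two partners at ωB97M-V/def2-TZVP//B3LYP-D3(BJ)/ma-def2-SVP (with p functions on hydrogen) in a conductor-like polarizable continuum model of acetonitrile was 3.6 kcal/mol too high.

That is one way of quoting this saddle point, so now the ladder of energy kinds, one rung at a time. The first rung up holds an 18.3 kcal/mol barrier in electronic energy with zero-point energy above the complex of the two partners at ωB97M-V/def2-TZVP//B3LYP-D3(BJ)/ma-def2-SVP (with p functions on hydrogen) in a conductor-like polarizable continuum model of acetonitrile. Enthalpy comes in as a 17.7 kcal/mol barrier in enthalpy above the complex of the two partners at ωB97M-V/def2-TZVP//B3LYP-D3(BJ)/ma-def2-SVP (with p functions on hydrogen) in a conductor-like polarizable continuum model of acetonitrile.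

The free energy of activation is the free-energy difference between the saddle point and the starting minimum, the quantity that enters a rate through transition state theory.

Here the calculation arrives at a 21.0 kcal/mol barrier in free energy (harmonic, 1 atm) above the complex of the two partners at ωB97M-V/def2-TZVP//B3LYP-D3(BJ)/ma-def2-SVP (with p functions on hydrogen) in a conductor-like polarizable continuum model of acetonitrile. The low modes get their own treatment in a 19.4 kcal/mol barrier in free energy (low modes after Grimme, 1 atm) above the complex of the two partners at ωB97M-V/def2-TZVP//B3LYP-D3(BJ)/ma-def2-SVP (with p functions on hydrogen) in a conductor-like polarizable continuum model of acetonitrile. Switching the standard state brings a 21.0 kcal/mol barrier in free energy (harmonic, 1 M) above the complex of the two partners at ωB97M-V/def2-TZVP//B3LYP-D3(BJ)/ma-def2-SVP (with p functions on hydrogen) in a conductor-like polarizable continuum model of acetonitrile. The low-mode treatment in that standard state stands at a 19.4 kcal/mol barrier in free energy (low modes after Grimme, 1 M) above the complex of the two partners at ωB97M-V/def2-TZVP//B3LYP-D3(BJ)/ma-def2-SVP (with p functions on hydrogen) in a conductor-like polarizable continuum model of acetonitrile.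

The ladder can also be read as shifts on the geometry's own level. Going from electronic energy to free energy (harmonic, 1 atm) at B3LYP-D3(BJ)/ma-def2-SVP (with p functions on hydrogen) in a conductor-like polarizable continuum model of acetonitrile raises the barrier, counted from the complex of the two partners, by 2.6 kcal/mol. Going from electronic energy to free energy (low modes after Grimme, 1 atm) at B3LYP-D3(BJ)/ma-def2-SVP (with p functions on hydrogen) in a conductor-like polarizable continuum model of acetonitrile moves the barrier, counted from the complex of the two partners, by 1.0 kcal/mol, which counts as about the same.

Next, the same geometries under other levels. On the geometries optimised at B3LYP-D3(BJ)/ma-def2-SVP (with p functions on hydrogen), the saddle point's and those of the minima on both sides, the barrier in electronic energy above the complex of the two partners in a conductor-like polarizable continuum model of acetonitrile comes to 9.4 kcal/mol at B3LYP-D3(BJ)/ma-def2-SVP (with p functions on hydrogen), 11.9 kcal/mol at B3LYP-D3(BJ)/def2-TZVP, 19.1 kcal/mol at M06-2X/def2-TZVP and 18.4 kcal/mol at ωB97M-V/def2-TZVP.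

Last, where the step leads. The calculation shows a -22.3 kcal/mol reaction energy in electronic energy between the minima at the two ends of the path at B3LYP-D3(BJ)/ma-def2-SVP (with p functions on hydrogen) in a conductor-like polarizable continuum model of acetonitrile. The path closes on a -15.3 kcal/mol reaction energy in electronic energy between the minima at the two ends of the path at ωB97M-V/def2-TZVP//B3LYP-D3(BJ)/ma-def2-SVP (with p functions on hydrogen) in a conductor-like polarizable continuum model of acetonitrile. The blind forecast of -5.0 kcal/mol for the reaction energy in electronic energy between the minima at the two ends of the path at ωB97M-V/def2-TZVP//B3LYP-D3(BJ)/ma-def2-SVP (with p functions on hydrogen) in a conductor-like polarizable continuum model of acetonitrile was 10.3 kcal/mol too high.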